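Which part of this reaction catches the eye at first sight: `COc1c2[C@H]([CH:9]=[CH2:3])C(C(=O)Oc2cc(c1)OC)=C.[O-:4][N+:7]#[C:2]C1CCCCC1>>c1c(c2[C@@H](C(C(Oc2cc1OC)=O)=C)[C@@H:9]1[CH2:3][C:2](C2CCCCC2)=[N:7][O:4]1)OC`? The forecaster judged the terminal vinyl group to be an essentially unactivated alkene. It reasoned that the one carbon substituent at C9 would give that alkene no strong electronic help.

In kind, the step is a cycloaddition of a nitrile oxide to a terminal alkene. In the product C3 is bonded to C2 and C9 is bonded to O4. The cyclohexyl group stands on C2, and the lactone ring stands on C9.

How far apart should these atoms be at the transition state? The forecaster expected both bonds to form in one step, at unequal rates. It reasoned that C3-C2 should be the shorter because this carbon-carbon overlap would be the stronger and C3 carried no substituent. The forecaster expected C9-O4 to be clearly the longer because the lactone ring stood at C9 and the oxygen end of the dipole should bond at a later stage.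

How high should the barrier be? The forecaster argued that the linear dipole would have to bend and that the alkene had no strong activation to offer. It thought the cyclohexyl group would add little electronic effect. The forecaster pictured the aryl ring and the lactone in contact with the dipole before any bond changed. It judged that this contact should add to a barrier counted from that arrangement. Only part of that penalty should remain, because some of the contact would survive at the saddle point.

What does the calculation say on the height? A neural network potential named OrbMol v2 supplied both geometries and energies. The potential imitates ωB97M-V with def2-TZVPD. Geometries and energies both include a correction from a small network taught on like steps at the potential's target DFT level. Energies are gas-phase electronic energy, measured from the complex of the two partners. For this step the computation finds a 16.9 kcal/mol barrier. The blind forecast of 15.5 kcal/mol for the barrier turned out 1.4 kcal/mol too low. The barrier is counted from a single arrangement and conformer of the partners, and a lower one may exist.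

What lies on the other side of the barrier? Next comes a -46.3 kcal/mol reaction energy from the first minimum to the last.

How far have the bonds changed at the transition state? Charges and Wiberg bond orders are those of GFN2-xTB. The two bonds being made appear as C3-C2 with a bond order of 0.26 at the transition state and C9-O4 with a bond order of 0.19. Beside these stand C3-C9 with a bond order of 1.69, C2-N7 with a bond order of 2.11 and N7-O4 with a bond order of 1.36.

Where has the charge gone? The substrate has given up electron density at the transition state, and the cyclohexyl nitrile oxide has taken up electron density at the saddle point.

What are the lengths? For scale, the finished bonds appear as C3-C2 measuring 1.51 Å at the path's end and C9-O4 measuring 1.44 Å at the end of the path. The computed saddle point has C3-C2 at 2.19 Å. The forecast of 2.25 Å for C3-C2 proved 0.06 Å too long. At the oxygen end, the same structure has a C9-O4 length of 2.27 Å at the saddle. The forecast of 2.41 Å for C9-O4 proved 0.14 Å too long.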